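Look first at the groups on the reacting atoms in `N#Cc1ccc([N:1]=[N+:7]=[N-:5])cc1.COC[C:3]#[CH:2]>>COC[c:3]1[n:1](-c2ccc(C#N)cc2)[n:7][n:5][cH:2]1`. N1 carries a benzene ring, and that ring bears a cyano group in the para position. N7 is the middle nitrogen of the azide and N5 its end; the azide has formal charges, plus on N7 and minus on N5. C2 and C3 are joined by a triple bond. C2 carries a hydrogen, and C3 carries a methoxymethyl group.

As drawn, from left to right, this step is a 1,3-dipolar cycloaddition of an azide to an alkyne.

Two bonds form, N1-C3 and N5-C2. The methoxymethyl group and the benzene ring therefore stand on neighbouring atoms of the new ring. The product ring has five members.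

How high is the barrier to this step? And does that height depend on where the count starts and on the method used for the energy? The level is ωB97M-V/def2-TZVP//B3LYP-D3(BJ)/def2-SVP in the gas phase, the energies are given in electronic energy and a barrier is counted from the separated molecules, unless something else is named. On that footing the step faces a barrier of 17.0 kcal/mol above the separated molecules, in electronic energy at ωB97M-V/def2-TZVP//B3LYP-D3(BJ)/def2-SVP in the gas phase.

Where else can the count start? The two partners also form a complex at the reactant end of the path, and that minimum is a starting point of its own. From there the step faces a barrier of 23.0 kcal/mol above the complex of the two partners, in electronic energy at ωB97M-V/def2-TZVP//B3LYP-D3(BJ)/def2-SVP in the gas phase.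

How far apart do the two starting points lie at the level of the geometries? Counted from the complex of the two partners the barrier in electronic energy at B3LYP-D3(BJ)/def2-SVP in the gas phase is 8.1 kcal/mol higher than counted from the separated molecules. One caution: in a basis of this size each partner borrows the other's basis functions once the two are close, which lowers the complex and the transition state by a few kcal/mol against the separated molecules (basis-set superposition).

What becomes of the barrier when the structures stay as they are and only the method for the energy changes? Level after level on the same structures (the saddle point and the minima on both sides, from B3LYP-D3(BJ)/def2-SVP), the barrier in electronic energy above the separated molecules in the gas phase reads 9.3 kcal/mol at B3LYP-D3(BJ)/def2-SVP, 16.9 kcal/mol at M06-2X/6-311+G(d,p), 19.9 kcal/mol at M06-2X/def2-TZVP and 17.0 kcal/mol at ωB97M-V/def2-TZVP.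

How large is each shift against the level that produced the geometries? In electronic energy in the gas phase, the change from B3LYP-D3(BJ)/def2-SVP to M06-2X/6-311+G(d,p)//B3LYP-D3(BJ)/def2-SVP raises the barrier, counted from the separated molecules, by 7.6 kcal/mol. Next, in electronic energy in the gas phase, the change from B3LYP-D3(BJ)/def2-SVP to M06-2X/def2-TZVP//B3LYP-D3(BJ)/def2-SVP raises the barrier, counted from the separated molecules, by 10.6 kcal/mol.

Where does the step lead? It ends at the ring `COCc1cnnn1-c1ccc(C#N)cc1`. The geometry's own level has a reaction energy of -65.5 kcal/mol between the minima at the two ends of the path, in electronic energy at B3LYP-D3(BJ)/def2-SVP in the gas phase. The step shows a reaction energy of -66.9 kcal/mol between the minima at the two ends of the path, in electronic energy at ωB97M-V/def2-TZVP//B3LYP-D3(BJ)/def2-SVP in the gas phase.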